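Start with what is drawn. In `C[C:5]([CH3:4])([OH:1])OO`, C5 carries a hydroxyl group through O1, a hydroperoxy group and two methyl groups, one of them C4. In `[NH:9]=[C:8]=O`, C8 is doubly bonded to an oxygen and to N9, and N9 carries one hydrogen.

Now the changes. I compare this with `[CH3:4][C:8]([NH2:9])=O` and `C[C:5](=[O:1])OO`. The methyl group C4 has moved from C5 to C8: C5-C4 breaks and C4-C8 forms. H1 has moved from O1 to N9: O1-H1 breaks and N9-H1 forms. C5-O1 rises to a double bond. C8-N9 drops to a single bond. That makes two bonds formed and two broken.

At the saddle point the reacting atoms form a ring of six: C4, C5, O1, H1, N9 and C8. That saddle point and the minima on both sides were optimised at B3LYP-D3(BJ)/def2-SVP. Every other level here is a single point on those structures.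

I have three questions. How high is the barrier at the level of the optimisation? What does each other level give? Which way does each shift go, and by how much?

I fix the convention now: energies are given in electronic energy at B3LYP-D3(BJ)/def2-SVP in the gas phase, unless something else is named, and a barrier is counted from the separated molecules. The calculation gives a barrier of 56.2 kcal/mol in electronic energy above the separated molecules at B3LYP-D3(BJ)/def2-SVP in the gas phase. For the whole step I have a reaction energy in electronic energy between the separate, relaxed molecules of the two sides at B3LYP-D3(BJ)/def2-SVP in the gas phase that comes to -18.0 kcal/mol.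

Next level: B3LYP/def2-SVP. Its single points yield a barrier of 62.4 kcal/mol in electronic energy above the separated molecules at B3LYP/def2-SVP//B3LYP-D3(BJ)/def2-SVP in the gas phase. The two sides of the step show a reaction energy in electronic energy between the separate, relaxed molecules of the two sides at B3LYP/def2-SVP//B3LYP-D3(BJ)/def2-SVP in the gas phase that comes to -19.2 kcal/mol. In electronic energy in the gas phase, the change from B3LYP-D3(BJ)/def2-SVP to B3LYP/def2-SVP//B3LYP-D3(BJ)/def2-SVP raises the barrier, counted from the separated molecules, by 6.2 kcal/mol.

Now I change functional and basis set at once, with M06-2X/def2-TZVP. Here I find a barrier of 64.2 kcal/mol in electronic energy above the separated molecules at M06-2X/def2-TZVP//B3LYP-D3(BJ)/def2-SVP in the gas phase. The two sides show a reaction energy in electronic energy between the separate, relaxed molecules of the two sides at M06-2X/def2-TZVP//B3LYP-D3(BJ)/def2-SVP in the gas phase that comes to -14.3 kcal/mol. In electronic energy in the gas phase, the change from B3LYP-D3(BJ)/def2-SVP to M06-2X/def2-TZVP//B3LYP-D3(BJ)/def2-SVP raises the barrier, counted from the separated molecules, by 8.0 kcal/mol.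

One level remains, on the same structures. The single points yield a barrier of 64.5 kcal/mol in electronic energy above the separated molecules at ωB97M-V/def2-TZVP//B3LYP-D3(BJ)/def2-SVP in the gas phase. For the two sides I have a reaction energy in electronic energy between the separate, relaxed molecules of the two sides at ωB97M-V/def2-TZVP//B3LYP-D3(BJ)/def2-SVP in the gas phase that comes to -16.7 kcal/mol. In electronic energy in the gas phase, the change from B3LYP-D3(BJ)/def2-SVP to ωB97M-V/def2-TZVP//B3LYP-D3(BJ)/def2-SVP raises the barrier, counted from the separated molecules, by 8.3 kcal/mol.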